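Take the first reaction as drawn: `CC(=O)/[CH:9]=[CH:6]/[CH:1]=[CH2:3].FC(F)C[CH:4]=[O:2]>>CC(=O)[C@H:9]1[CH:6]=[CH:1][CH2:3][O:2][C@H:4]1CC(F)F`. The second reaction, `C/[CH:9]=[CH:6]/[CH:1]=[CH2:3].FC(F)C[CH:4]=[O:2]>>C[C@H:9]1[CH:6]=[CH:1][CH2:3][O:2][C@H:4]1CC(F)F`, has a methyl group on C9 where the first has an acetyl group. The aldehyde partner is the same in both reactions, and its C4 carries the difluoroethyl chain. Where does the change sit, then? It sits directly on a reacting atom: C9 forms a bond to C4. At the other end of the diene, the methylene end C3 forms a bond to O2, and a ring of six atoms closes. Keep your eye on these two new bonds as we go.

What would you expect from the structures alone? The forecaster reasoned that the difluoroethyl chain made the aldehyde an electron-poor partner. The diene would then have to supply the electrons. A methyl group on C9 should help as a mild donor. An acetyl group should drain density from the very terminus that must attack C4. The forecaster concluded that the methyl member would have the lower barrier, and that a gap of a stated size would separate the two.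

Now to the calculation: unless something else is named, an energy here is an electronic energy at ωB97M-V/def2-TZVP on geometries from B3LYP-D3(BJ)/def2-SVP in the gas phase and a barrier is counted from the separated molecules. The blind forecast that the methyl member would have the lower barrier does not hold: the barrier in electronic energy above the separated molecules at ωB97M-V/def2-TZVP//B3LYP-D3(BJ)/def2-SVP in the gas phase for the acetyl member, 24.2 kcal/mol, is lower than that for the methyl member, 25.3 kcal/mol. Concerning the size of the gap, the blind forecast of 4.0 kcal/mol for the gap by which the methyl member would lie below the other, both barriers taken in electronic energy above the separated molecules at ωB97M-V/def2-TZVP//B3LYP-D3(BJ)/def2-SVP in the gas phase, came out 5.1 kcal/mol too large. Put as one step from member to member, the barrier in electronic energy above the separated molecules at ωB97M-V/def2-TZVP//B3LYP-D3(BJ)/def2-SVP in the gas phase of the methyl member lies 1.1 kcal/mol above that of the acetyl member.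

What do you find at the two transition states? Start with C9-C4, the new bond at the atom that carries the change. The optimised structures show a C9-C4 distance of 2.09 Å at the transition state of the acetyl member and a C9-C4 distance of 2.06 Å at the transition state of the methyl member. How far has that bond come? Here you need one definition: the bond orders are of Wiberg's kind, in the IAO basis, at B3LYP-D3(BJ)/def2-SVP. With that in hand, the share of its change in bond order that C9-C4 has made at the transition state of the acetyl member, 46%, and that at the transition state of the methyl member, 48%, are about the same.

Now move to the methylene end of the diene and ask the same of C3-O2, the other new bond. In bond order, the share of its change in bond order that C3-O2 has made at the transition state of the methyl member, 38%, is smaller than that at the transition state of the acetyl member, 44%. In distance, C3-O2 at the transition state of the methyl member, 2.01 Å, is longer than that bond at the transition state of the acetyl member, 1.93 Å. And the position of the saddle point along the path? In the calculation, the transition state is central in both members. Where does the step end? The reaction energy in electronic energy between the separate, relaxed molecules of the two sides at ωB97M-V/def2-TZVP//B3LYP-D3(BJ)/def2-SVP in the gas phase for the acetyl member, -26.6 kcal/mol, is higher than that for the methyl member, -28.4 kcal/mol.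

Does the C3-O2 distance at the transition state go along with the barrier here?

In this pair the lower barrier in electronic energy above the separated molecules at ωB97M-V/def2-TZVP//B3LYP-D3(BJ)/def2-SVP in the gas phase goes with the shorter C3-O2 distance at the transition state.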